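What has to happen to the atoms in `CC(=O)N[CH:3]=[CH2:9].C[C:8](=[O:2])[O:4][OH:10]>>CC(=O)N[C@@H:3]1[CH2:9][O:10]1.C[C:8]([OH:2])=[O:4]`?

As drawn, from left to right, this step is an epoxidation of an alkene by a peracid (the Prilezhaev reaction). Three bonds have to be made: C9-O10, C3-O10 and H10-O2. Two have to be broken: O10-H10 and O10-O4. Three further bonds change their order in the same step: C9-C3 drops to a single bond, C8-O2 drops to a single bond, and O4-C8 rises to a double bond.

Now look at the two molecules that carry these atoms. The alkene is also an amide: its nitrogen holds one hydrogen, an acetyl group and the vinyl group whose two carbons are C3 and C9. C3 is the alkene carbon bonded to that nitrogen, and it bears one hydrogen. C9 is the methylene end, with two hydrogens. The acetyl group stands on the nitrogen on both sides of the arrow, and its atoms carry no labels.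

The second molecule is the peracid. C8 bears a methyl group, a double bond to O2 and a single bond to O4. From O4 the chain runs on to O10, and O10 holds H10. O10 is the oxygen that both alkene carbons bond to.

In the drawn products, C3, C9 and O10 make a three-membered ring, an epoxide, and C3 is drawn as a stereocentre with a defined configuration. The rest of the peracid leaves as acetic acid, with O2 now a hydroxy oxygen bearing the former H10 and O4 the carbonyl oxygen on C8.

Barriers from the separated molecules, in electronic energy, in the gas phase, on geometries optimised at B3LYP-D3(BJ)/def2-SVP. +11.8 kcal/mol: by so much this step's barrier moves from B3LYP-D3(BJ)/def2-SVP, 11.0 kcal/mol, to ωB97M-V/def2-TZVP, 22.8 kcal/mol. Eight of ten of the 149 steps of its class computed alike show a move between +10.9 kcal/mol and +13.4 kcal/mol, with a median of +12.4 kcal/mol: this step lies inside that span. A next step of this class computed alike: its barrier at B3LYP-D3(BJ)/def2-SVP plus the class's median, give or take 1.5 kcal/mol, is what to expect at ωB97M-V/def2-TZVP: it held in eight of ten or more of these steps. For this step the sum is 23.4 kcal/mol and the barrier at ωB97M-V/def2-TZVP 22.8 kcal/mol: 0.6 kcal/mol apart, within the allowance.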